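Let us start with what is on the board: `C=C[O-:9].F[C:7](=[CH2:1])[CH:6]=[O:3]>>C=C[O:9][CH2:1]/[C:7](F)=[CH:6]\[O-:3]`. On the left, `C=C[O-:9]` carries its negative charge on O9, and O9 sits on a vinyl group. In `[CH2:1]=[C:7](F)[CH:6]=[O:3]` the methylene end C1 is double-bonded to C7; C7 bears the fluorine and is joined to C6, and C6 is a carbonyl carbon with O3 as its oxygen. C1 has two hydrogens on it, and its neighbour C7 holds the fluorine and C6.

The step drawn here, read from left to right, is a conjugate addition to an unsaturated carbonyl compound.

O9-C1 forms, joining the two partners. On the right of the arrow, C1-C7 drops to a single bond, C7-C6 rises to a double bond and C6-O3 drops to a single bond, and the formal negative charge stands on O3. Nothing else in the drawing changes its connections: the fluorine stays on C7 and the vinyl group stays on O9.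

We want to follow this along the path, and for that we fix our terms on the board. Here, unless something else is named, an energy here is an electronic energy at B3LYP-D3(BJ)/ma-def2-SVP (with p functions on hydrogen) in a conductor-like polarizable continuum model of dimethyl sulfoxide and a barrier is counted from the complex of the two partners; the geometries were optimised in that medium too. We also note that the bond orders are of Wiberg's kind, in the IAO basis. Along the path the bonds change in one stage.

In the calculation, the bond for us to watch is O9-C1: at 24% of the stretch of the path in which the bonds change, the electronic energy at B3LYP-D3(BJ)/ma-def2-SVP (with p functions on hydrogen) in a conductor-like polarizable continuum model of dimethyl sulfoxide is 0.7 kcal/mol above the complex of the two partners, with O9-C1 at 2.32 Å (bond order 0.18).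

Where does the transition state lie? 55% of the stretch of the path in which the bonds change lies before the transition state. How long is O9-C1 at that point? At 55% of the stretch of the path in which the bonds change, the electronic energy at B3LYP-D3(BJ)/ma-def2-SVP (with p functions on hydrogen) in a conductor-like polarizable continuum model of dimethyl sulfoxide is 1.7 kcal/mol above the complex of the two partners, with O9-C1 at 1.99 Å (bond order 0.37).

How high is the barrier? The calculation gives a barrier of 1.7 kcal/mol above the complex of the two partners, in electronic energy at B3LYP-D3(BJ)/ma-def2-SVP (with p functions on hydrogen) in a conductor-like polarizable continuum model of dimethyl sulfoxide. Beside it stands a barrier of 4.1 kcal/mol above the complex of the two partners, in electronic energy at ωB97M-V/def2-TZVP//B3LYP-D3(BJ)/ma-def2-SVP (with p functions on hydrogen) in a conductor-like polarizable continuum model of dimethyl sulfoxide.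

How far has the bond change come at the transition state? Judged by how far the bond change has come at the transition state, 39% (under 40% early, over 60% late), the transition state is early; the per cent of the stretch says where it lies on the way, which is another measure.

Where along the stretch does O9-C1 reach the middle of its change? O9-C1 has made half of its change by 64% of the stretch of the path in which the bonds change.

Then we look at O9-C1 once again: at 75% of the stretch of the path in which the bonds change, the electronic energy at B3LYP-D3(BJ)/ma-def2-SVP (with p functions on hydrogen) in a conductor-like polarizable continuum model of dimethyl sulfoxide is 0.6 kcal/mol above the complex of the two partners, with O9-C1 at 1.77 Å (bond order 0.58).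

At 75% of that stretch the path is not yet at its end: the energy there lies 6.3 kcal/mol above the minimum at the product end of the path. For the step as drawn, the calculation finds a reaction energy of -5.7 kcal/mol between the minima at the two ends of the path, in electronic energy at B3LYP-D3(BJ)/ma-def2-SVP (with p functions on hydrogen) in a conductor-like polarizable continuum model of dimethyl sulfoxide.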